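The bonds to be made and broken can be read straight off the labels in `CC(=O)[N-:3][N+:1](C)=[CH2:5].CO[C:7]#[CH:6]>>CO[C:7]1=[CH:6][CH2:5][N:1](C)[N:3]1C(C)=O`. Two new bonds form: C5-C6 and N3-C7. Nothing breaks outright, but C5-N1 drops to a single bond and C6-C7 drops to a double bond.

Take the left-hand partner. It is a three-atom chain of N3, N1 and C5, drawn with a formal negative charge on N3 and a formal positive charge on N1, and N1 is doubly bonded to the methylene end C5. N1 also carries a methyl group and N3 an acetyl group. The right-hand partner is methoxyacetylene, a terminal alkyne with a hydrogen on C6 and the methoxy group on C7.

Each end of the chain has to find one end of the triple bond. As drawn, the carbon C5 goes to the hydrogen-bearing C6 and the nitrogen N3 goes to the methoxy-bearing C7, so the methoxy group ends up right next to the acetylated nitrogen. A ring of five atoms closes: C5, C6, C7, N3 and N1. The bond between the two nitrogens stays in place and becomes a ring bond. In the product, N1 is a neutral nitrogen with three single bonds, C5 is a ring methylene group, and the ring's double bond lies between C6 and C7, with the methoxy group on C7. Neither nitrogen bears a formal charge any longer.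

How high is the barrier to joining both ends of the chain to the alkyne?

No structure was relaxed in a solvent: each number there rests on single points at the gas-phase geometries and is set against the gas phase; energies are electronic, at B3LYP-D3(BJ)/def2-SVP, the barrier counted from the complex of the two partners; 0.5 kcal/mol or less counts as about the same. The calculation gives this ring closure a barrier of 9.2 kcal/mol in the gas phase. Acetonitrile lowers the barrier by 0.6 kcal/mol in the conductor-like model and lowers it by 0.6 kcal/mol in SMD. The acetyl group on N3 and the methoxy group on C7 both come through the step intact. Toluene lowers the barrier by 0.3 kcal/mol in the conductor-like model and lowers it by 0.3 kcal/mol in SMD: both count as about the same as in the gas phase. Acetonitrile and toluene leave the barrier about where the other does, 0.3 kcal/mol apart, both in the conductor-like model. By charge is meant the IAO charge. The labelled atoms are N1, N3, C5, C6 and C7 as drawn: C5-C6 and N3-C7 form at them, C5-N1 drops to a single bond and C6-C7 drops to a double bond. The labelled atoms bear 0.13 e less charge, whatever its sign, at the transition state than at the reactant end of the path. Of every 100 steps computed alike whose labelled atoms bear over 0.10 e less charge, signs aside, at the transition state, acetonitrile in the conductor-like model lowers the barrier in 31, leaves it about the same in 36 and raises it in 33: this step is one of the 31 with the lower barrier; in SMD acetonitrile lowers this step's barrier.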